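On seeing `C[C:5](C)([C:7](=[O:1])[O-:8])[C:6](c1c(F)c(F)c(F)c(F)c1F)=[O:4]>>C[C:5](C)=[C:6](c1c(F)c(F)c(F)c(F)c1F)[O-:4].[C:7](=[O:1])=[O:8]` the forecaster thought of a carboxylate parting from the carbon alpha to a ketone carbonyl.

As drawn, from left to right, this step is a loss of carbon dioxide from a beta-keto carboxylate.

What do the structures show? C5 carries two methyl groups, the carboxylate carbon C7 and the ketone carbon C6. C6 also bears a pentafluorophenyl ring and the oxygen O4. As drawn, C7-C5 breaks, C5-C6 rises to a double bond, C6-O4 drops to a single bond and O8-C7 rises to a double bond. The right side holds carbon dioxide and an enolate with its negative charge on O4.

What should set the height of the barrier? The forecaster expected the electron pair of C7-C5 to stay on C5 and to be relayed through C5-C6 into the carbonyl, ending on O4. The pentafluorophenyl ring should stabilise the negative charge developing on O4 and lower the barrier. Flattening at C5 should help the bond loosen. The forecaster reasoned that the continuum would strongly stabilise the carboxylate, and that some of this would be lost as charge moved onto the enolate. The forecaster judged the barrier from the balance of these pulls.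

What should the transition state look like? The forecaster expected C7-C5 to be stretched but unsevered there. It reasoned that the charge relay into the carbonyl would have to be substantially developed by the time the carbon dioxide could leave. The forecaster pictured a partly formed enolate and concluded that the transition state would be central.

How high is the climb in the calculation? The setting, unless another is named: electronic energy, ωB97X-D/def2-TZVP//B3LYP-D3(BJ)/ma-def2-SVP (with p functions on hydrogen), a conductor-like polarizable continuum model of water, with a barrier measured from the reactant at its lowest located minimum; the geometries were optimised in that medium too. Level after level on the same structures (the saddle point and the minima on both sides, from B3LYP-D3(BJ)/ma-def2-SVP (with p functions on hydrogen)), the barrier in electronic energy above the reactant at its lowest located minimum in a conductor-like polarizable continuum model of water reads 14.4 kcal/mol at B3LYP-D3(BJ)/ma-def2-SVP (with p functions on hydrogen), 11.5 kcal/mol at B3LYP-D3(BJ)/def2-TZVP, 15.7 kcal/mol at M06-2X/def2-TZVP, 17.0 kcal/mol at ωB97M-V/def2-TZVP and 16.4 kcal/mol at ωB97X-D/def2-TZVP. The blind forecast of 22.0 kcal/mol for the barrier in electronic energy above the reactant at its lowest located minimum at ωB97X-D/def2-TZVP//B3LYP-D3(BJ)/ma-def2-SVP (with p functions on hydrogen) in a conductor-like polarizable continuum model of water proved 5.6 kcal/mol too high. For the whole step the calculation arrives at a 14.8 kcal/mol reaction energy at ωB97X-D/def2-TZVP//B3LYP-D3(BJ)/ma-def2-SVP (with p functions on hydrogen) in a conductor-like polarizable continuum model of water, in electronic energy, between the separate, relaxed molecules of the two sides.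

What length does the breaking bond reach? The optimised structures have C7-C5 measuring 1.61 Å at the reactant end of the path and C7-C5 measuring 2.48 Å at the transition state. The forecast of 2.10 Å for C7-C5 proved 0.38 Å too short.

What has happened to the bonding at the saddle point? By bond order is meant the Wiberg bond order in the IAO basis, by charge the IAO charge, at B3LYP-D3(BJ)/ma-def2-SVP (with p functions on hydrogen). The departing fragment shows a C7-C5 bond order of 0.15 at the transition state, an O8-C7 bond order of 1.82 and a C7-O1 bond order of 1.83. The enolate fragment shows a C5-C6 bond order of 1.45 and a C6-O4 bond order of 1.39.

And the two atoms of the breaking bond? The calculation assigns a charge of 0.51 e on C7 at the reactant end of the path and a charge of 0.64 e on C7 at the transition state. At the other atom it assigns a charge of -0.07 e on C5 at the reactant end of the path and a charge of -0.15 e on C5 at the transition state.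

Where on the path does the saddle point lie? Along the path the bonds change in one stage. C7-C5 has covered 83% of the way to its product bond order at the transition state. The blind forecast that the transition state would be central does not hold: the saddle point is late.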